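Two structures, one arrow: `CC[C:2]#[N+:6][CH2-:1].C[C:7]#[C:5]c1ccoc1>>CC[C:2]1=[N:6][CH2:1][C:7](C)=[C:5]1c1ccoc1`. The forecaster thought of the carbanion carbon C1 as the nucleophilic end of the whole system, probably mistakenly, since in a nitrile ylide that end is usually the nitrile carbon, here C2. The step drawn here, read from left to right, is a 1,3-dipolar cycloaddition of a nitrile ylide to an alkyne. Partner A is `[CH2-:1][N+:6]#[C:2]CC`, which bears C1, C2 and N6, and partner B is `C[C:7]#[C:5]c1ccoc1`, which bears C5 and C7.

Before any number, I read the drawing and commit to it. C2 carries the ethyl group. C5 carries the furan ring. C7 carries the methyl group. C1 is the methylene end, joined to N6. Two bonds form: C2-C5 and C1-C7. C5-C7 drops to a double bond, and so does C2-N6. The product is a five-membered ring with a nitrogen in it.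

Now the reasoning, step by step. The forecaster reasoned that the high-lying filled orbital of partner A should meet the empty orbital of partner B. The forecaster thought the alkyne only weakly activated. It reasoned that C1 would attack the methyl-bearing carbon C7. The forecaster argued that negative charge growing on C5 could spread into the furan ring, whereas the methyl group would offer no such help. The forecaster expected C1-C7 to be the shorter forming bond at the transition state and C2-C5 the longer one. The forecaster judged the ring closure strongly exothermic and concluded that the transition state would lie early. The forecaster expected the missing activator on the internal alkyne to push the barrier up. It expected the reactivity of the dipole to keep the barrier down.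

I turn to the calculation now. It locates a transition state with a single imaginary frequency of 327i cm-1. The path has a single stage.

The geometry comes next, one forming bond at a time. The optimised structure has C2-C5 at 2.46 Å at the transition state. The forecast of 2.72 Å for C2-C5 proved 0.26 Å too long. For the bond between the methylene end and the methyl-bearing alkyne carbon, the structure shows C1-C7 at 2.49 Å. The forecast of 2.22 Å for C1-C7 proved 0.27 Å too short. I need a yardstick for those distances, and the finished ring supplies one. The product has C2-C5 at 1.49 Å at the product end of the path and C1-C7 at 1.50 Å.

Next I want a measure of progress. Charges are IAO charges and bond orders are Wiberg bond orders in the IAO basis, at B3LYP-D3(BJ)/def2-SVP. The two forming bonds carry a bond order of 0.18 for C2-C5 at the transition state and a bond order of 0.21 for C1-C7. Beside them stand a bond order of 2.53 for C5-C7 and a bond order of 1.43 for C1-N6. I convert the forming bonds into progress. C2-C5 has covered 17% of the way to its product bond order, and C1-C7 has covered 21% of the way to its product bond order. On average the two forming bonds stand at 19% of their change in bond order. At the transition state, C1-C7 and C2-C5 are about equally far along. The calculation adds a synchronicity of 0.90 at the transition state. On the place of the transition state along the path, the blind forecast that the transition state would be early holds: the transition state is early.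

I look at the imaginary mode next. Of the stretching of the two forming bonds in the imaginary mode, C2-C5 makes up 28%. Of the stretching of the two forming bonds in the imaginary mode, C1-C7 makes up 72%.

Charge passes between the two molecules as well. Partner A has given up 0.13 e of charge at the transition state, and partner B has taken up 0.13 e of charge at the transition state. The frontier orbitals come after that. The calculation places the HOMO of partner A at -5.3 eV at B3LYP-D3(BJ)/def2-SVP and the LUMO of partner B at -0.3 eV at B3LYP-D3(BJ)/def2-SVP. Which gap is the narrower one? The gap from the HOMO of partner B to the LUMO of partner A at B3LYP-D3(BJ)/def2-SVP, 6.0 eV, is larger than the gap from the HOMO of partner A to the LUMO of partner B at B3LYP-D3(BJ)/def2-SVP, 5.0 eV.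

Only the energies remain. The setting, unless another is named: electronic energy, ωB97M-V/def2-TZVP//B3LYP-D3(BJ)/def2-SVP, the gas phase, with a barrier measured from the complex of the two partners. The whole step comes to a reaction energy of -89.9 kcal/mol at ωB97M-V/def2-TZVP//B3LYP-D3(BJ)/def2-SVP in the gas phase, in electronic energy, between the minima at the two ends of the path. Now I split the cost of reaching the saddle point by molecule. The 10.9 kcal/mol of electronic energy to distort partner A, the 8.2 kcal/mol of electronic energy to distort partner B and the electronic interaction energy of -11.4 kcal/mol between them add up to the barrier of 7.7 kcal/mol in electronic energy above the separated molecules at B3LYP-D3(BJ)/def2-SVP in the gas phase. One number is still open, the climb from the complex. The calculation gives a barrier of 15.3 kcal/mol at ωB97M-V/def2-TZVP//B3LYP-D3(BJ)/def2-SVP in the gas phase, in electronic energy, above the complex of the two partners. The blind forecast of 13.0 kcal/mol for the barrier in electronic energy above the complex of the two partners at ωB97M-V/def2-TZVP//B3LYP-D3(BJ)/def2-SVP in the gas phase proved 2.3 kcal/mol too low.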